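How high is the barrier of the reaction `c1(Oc2c3c(ccc(c3)Cl)ncn2)c(cccc1)/C=C/[C:4](/[CH:3]=[CH:7]/c1cc([N+](=O)[O-])ccc1Cl)=O.C[S-:1]>>c1(Oc2ccccc2/C=C/[C:4](=[CH:3]\[C@@H:7](c2c(ccc(c2)[N+](=O)[O-])Cl)[S:1]C)[O-])c2c(ncn1)ccc(c2)Cl`? The reaction is a conjugate addition of a thiolate to an unsaturated carbonyl compound. In the substrate, C4 is the carbonyl carbon, C3 is its neighbour, and C3 and C7 share a carbon-carbon double bond. C7 carries one hydrogen and a benzene ring; that ring has a chlorine on the ring carbon adjacent to the attachment point and a nitro group para to the chlorine. On its other side, C4 bears a second carbon-carbon double bond, which carries a further benzene ring. In the methanethiolate, S1 bears a methyl group and the formal negative charge. Between the two sides of the drawing, C7-S1 forms, C3-C7 turns into a single bond, C4-C3 rises to a double bond and the bond from C4 to its oxygen drops to a single bond. In the product the formal negative charge stands on the oxygen of C4, and C7 is a stereocentre bearing sulfur, hydrogen, the ring and C3. How long is the C7-S1 contact at the saddle point, what are the bond orders of the changing bonds there, and which partner gives up electrons? In what comes next, GFN2-xTB provided both the charges and the Wiberg bond orders. The saddle point shows a C7-S1 distance of 2.45 Å at the transition state and a C7-S1 bond order of 0.31. In the carbon chain beside the new bond, the calculation gives a C3-C7 bond order of 1.48 and a C4-C3 bond order of 1.20. As for the electrons, the methanethiolate has given up electron density at the transition state, and the substrate has taken up electron density at the transition state. The new bond appears with C7-S1 of length 1.92 Å at the product end of the path. What, then, is the energy of the step? Both energies and geometries were computed with a neural network potential, OrbMol v2. The potential mimics ωB97M-V with def2-TZVPD. A small network taught on related steps at the potential's target DFT level corrected both geometries and energies. Gas-phase electronic energy is meant, measured from the two partners' complex. The calculation yields a barrier of 1.2 kcal/mol. Where does the step finish? The step comes with an energy change of -1.9 kcal/mol, from one end of the path to the other. The barrier counts from a single conformer and arrangement of the partners, and a lower one may exist. In one direction, forward or back, the barrier is near the error of the method. The saddle point lies below the separated partners.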